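In `O=[C:8](O)[NH2:9].C=[CH:3]C>>C=[C:3](C)[NH2:9].O=[CH:8]O`, H3-C8 forms, C3-N9 forms, C3-H3 breaks and C8-N9 breaks. In this step a carbon-hydrogen bond forms, a carbon-nitrogen bond forms, a carbon-hydrogen bond breaks and a carbon-nitrogen bond breaks; the steps of its class, steps that start from two molecules, taken from a public data set and computed anew, all share this pattern of bonds between the same elements. The sorting looks at the changing bonds and at which of them share an atom, at nothing beyond in the molecules; the members hold up to 9 non-hydrogen atoms. One starting molecule is carbamic acid, `O=[C:8](O)[NH2:9]`: C8 is its carbonyl carbon, and it bears a doubly bonded oxygen, a hydroxyl group and the amino group whose nitrogen is N9. N9 carries two hydrogens, and its one other neighbour is C8. The second starting molecule is propene, `C=[CH:3]C`: C3 is the middle carbon of its chain of three, and it bears a methylene end through a double bond, a methyl group and H3. H3 is the one hydrogen on C3. In the drawing C8 holds no hydrogen and C3 holds no nitrogen, and both molecules are neutral. At the saddle point the reacting atoms form a ring of four atoms: C3, H3, C8 and N9. New in the products are the C3-N9 bond of the amine, `C=[C:3](C)[NH2:9]`, where C3 now bears the amino group in the place of H3, and the H3-C8 bond of formic acid, `O=[CH:8]O`, where C8 now bears the former H3 in the place of the amino group. Electronic energies in the gas phase, barriers from the separated molecules; both levels on geometries from B3LYP-D3(BJ)/def2-SVP. Between M06-2X/def2-TZVP and ωB97M-V/def2-TZVP this step's barrier moves by +0.3 kcal/mol: from 91.0 kcal/mol to 91.3 kcal/mol. In its class, 60 steps computed alike, the same change comes to +1.0 kcal/mol in the median and to between -0.5 kcal/mol and +1.5 kcal/mol in eight of ten: this step lies inside that span. Here the allowance outweighs the class's median move, +1.0 kcal/mol; for a next step computed alike expect the barrier at ωB97M-V/def2-TZVP within 1.5 kcal/mol of its barrier at M06-2X/def2-TZVP plus the class's median: of the steps counted, eight of ten or more bear that out. With nothing added this step's barriers at M06-2X/def2-TZVP and at ωB97M-V/def2-TZVP lie 0.3 kcal/mol apart; with the median added the sum reads 92.0 kcal/mol and misses by 0.7 kcal/mol: within the allowance; on this step the median added makes the miss larger, not smaller. The 60 steps counted include this step.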